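Which bonds have to be made and broken between the labelled atoms in `C[c:4]1[n:2][n:5][cH:11][n:10][n:3]1.CCC[CH:1]=[CH2:9]>>CCC[C@@H:1]1[C@:4]2(C)[N:2]=[N:5][C@@H:11]([N:10]=[N:3]2)[CH2:9]1`, and what sits at each reacting atom?

The step drawn here, read from left to right, is a Diels-Alder reaction of an azine with an alkene.

Two bonds have to be made, C4-C1 and C11-C9, and no bond has to be broken; every other change is a change of bond order. The azine is a six-membered ring that runs C4, N2, N5, C11, N10, N3 and back to C4. Its four nitrogen atoms stand in two bonded pairs, N2-N5 and N3-N10, and the carbon atoms C4 and C11 separate these pairs. C4 carries a methyl group and C11 carries one hydrogen. The alkene is a chain of five carbons with its double bond C1-C9 at the chain end. C9 is a methylene end with two hydrogens, and C1 carries one hydrogen and the propyl group. The new bonds therefore join the methyl-bearing ring carbon C4 to the propyl-bearing alkene carbon C1, and the ring carbon C11 to the methylene end C9. In the azine, C4-N2, C4-N3, N5-C11 and N10-C11 each drops to a single bond. N2-N5 and N3-N10 each rises to a double bond. In the alkene, C1-C9 drops to a single bond. The methyl group and the propyl chain take part in no bond change.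

The product is bicyclic, with C4 and C11 as bridgeheads linked by three bridges of two atoms each: N2-N5, N3-N10 and C1-C9. Two new six-membered rings share the C1-C9 bridge. C4 now bears the methyl group, N2, N3 and C1, and C11 bears its hydrogen, N5, N10 and C9. C1 bears the propyl group, its hydrogen, C4 and C9, and C9 bears two hydrogens, C1 and C11. C1, C4 and C11 are drawn as stereocentres.

Counted from the separated molecules; in this class two molecules meet at the saddle point; all at B3LYP-D3(BJ)/def2-SVP, geometries and harmonic frequencies too, as ideal gases at 298.15 K and 1 atm each.

The Gibbs free energy of activation is the electronic barrier plus the changes in zero-point energy and thermal enthalpy, plus the entropy term, which is minus the temperature times the change in entropy.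

In electronic energy 9.2 kcal/mol, in free energy 25.3 kcal/mol: this reaction's correction comes to +16.1 kcal/mol.

Two molecules become one unit at the saddle point, so free motion turns into vibration: the entropy term alone comes to +15.0 kcal/mol.

223 reactions of the class are counted: their median correction is +16.0 kcal/mol, and four of five run from +15.1 kcal/mol to +17.0 kcal/mol; here it lies inside that range.

Adding 16.0 kcal/mol to the electronic barrier of each of these reactions gave the one in free energy to within 1.0 kcal/mol in at least four cases in five: the margin to keep.

Here: 9.2 kcal/mol plus 16.0 kcal/mol makes 25.2 kcal/mol, against 25.3 kcal/mol computed: 0.1 kcal/mol apart, inside the margin.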